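To the forecaster the labelled reaction `N[C:8]12C[CH:9]([CH:3]=[CH:6]1)[CH2:4][CH2:5]2>>N[C:8]1=[CH:6][CH:3]=[CH:9]C1.[CH2:4]=[CH2:5]` was a cycloreversion of a bicyclic skeleton. What the drawing shows can be read directly. In `N[C:8]12C[CH:9]([CH:3]=[CH:6]1)[CH2:4][CH2:5]2` the atoms C8 and C9 are the bridgeheads, C3 and C6 carry the double bond, C4 and C5 make up the two-carbon bridge, and an unlabelled methylene group is the one-carbon bridge. The amino group stands on C8. The bond C8-C5 breaks and the bond C9-C4 breaks. The bridge then leaves as `C=C`, and the five-membered ring that remains is `NC1=CC=CC1`, with the amino group on one end of its diene.

The forecaster reasoned that two sigma bonds would have to be weakened a good deal before the new pi bonds could repay the cost. It therefore expected a high barrier and a transition state displaced toward the products. The forecaster pictured a saddle point at which the ring would have largely opened and the diene would have largely formed. The forecaster thought that the amino group could donate into the p orbital developing at C8. That donation was expected to support partial positive or radical character at this carbon, so that the stretch of C8-C5 should exceed that of C9-C4. The forecaster also argued that the same donor would stabilise both the transition state and the diene product, and it expected the barrier to lie somewhat below that of the unsubstituted parent.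

The geometry comes next. At the start of the path the calculation gives a C8-C5 distance of 1.58 Å at the reactant end of the path and a C9-C4 distance of 1.57 Å. The saddle point found by the calculation has a single imaginary frequency of 491i cm-1, and the path has a single stage. At this point the calculation gives lengths of 2.29 Å for C8-C5 and 2.14 Å for C9-C4 at the transition state. A word on definitions is needed here: by bond order is meant the Wiberg bond order in the IAO basis, by charge the IAO charge. In these terms, the bond order of C9-C4 at the transition state, 0.42, is larger than that of C8-C5, 0.32. The calculation further finds that C8-C5 has made 65% of its change in bond order at the transition state and that C9-C4 has made 56% of its change in bond order. The bridge that departs and the ring that stays are described by C5-C4 with a bond order of 1.50, C9-C3 with a bond order of 1.40 and C8-C6 with a bond order of 1.35. The former double bond appears in the calculation as C6-C3 with a bond order of 1.45. For the carbon that bears the amino group the calculation gives 0.14 e on C8 at the reactant end of the path and 0.14 e on C8 at the transition state.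

The energies need their convention stated once: unless something else is named, an energy here is an electronic energy at B3LYP-D3(BJ)/def2-SVP in the gas phase, and a barrier is counted from the minimum at the reactant end of the path. The calculation gives a reaction energy of 18.6 kcal/mol in electronic energy between the minima at the two ends of the path at B3LYP-D3(BJ)/def2-SVP in the gas phase. As for the height of the saddle point and its dependence on the functional, the same saddle point gives a barrier in electronic energy above the minimum at the reactant end of the path in the gas phase of 42.0 kcal/mol at M06-2X/def2-TZVP, 45.5 kcal/mol at ωB97M-V/def2-TZVP and 36.9 kcal/mol at B3LYP-D3(BJ)/def2-SVP.

The verdicts can now be taken item by item. On the bond at the substituted bridgehead: the blind forecast of 2.40 Å for C8-C5 at the transition state came out 0.11 Å too long, which counts as a hit. On the bond at the other bridgehead: the forecast of 2.15 Å for C9-C4 came out 0.01 Å too long, which counts as a hit. On the position of the saddle point along the path: the blind forecast that the transition state would be late holds: the saddle point is late. On the barrier: the blind forecast of 44.0 kcal/mol for the barrier in electronic energy above the minimum at the reactant end of the path at B3LYP-D3(BJ)/def2-SVP in the gas phase came out 7.1 kcal/mol too high.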